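`O=c1o[cH:9][cH:8][cH:1][cH:3]1.CCOC(=O)/[CH:5]=[CH:7]/C>>CCOC(=O)[C@@H:5]1[C@H:3]2C(=O)O[C@H:9]([CH:8]=[CH:1]2)[C@H:7]1C`

`O=c1o[cH:9][cH:8][cH:1][cH:3]1.CS(=O)(=O)/[CH:5]=[CH:7]/C>>CS(=O)(=O)[C@H:5]1[C@@H:3]2C(=O)O[C@@H:9]([CH:8]=[CH:1]2)[C@@H:7]1C`

Read from left to right, both reactions drawn here are of one class: each is a Diels-Alder reaction of a 2-pyrone with an alkene.

The pyrone is the same in both reactions: a six-membered ring of five carbons and one oxygen, with a carbonyl group on the carbon next to that oxygen. Going round from the carbonyl carbon, the ring runs through C3, C1, C8 and C9 to the ring oxygen. C3 and C1 share a double bond, and so do C8 and C9. The alkene partner also has a constant part: C5-C7 is its double bond, and C7 carries a methyl group.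

The bond changes are the same as well. C3-C5 forms, C9-C7 forms, and no bond breaks. C5-C7 drops to a single bond, C3-C1 and C8-C9 each drop to a single bond, and C1-C8 rises to a double bond.

The one group that is changed sits on C5, an atom that gains a bond. The ethoxycarbonyl member has an ethyl ester there, attached through its carbonyl carbon. The methylsulfonyl member has a sulfone there, attached through sulfur, with a methyl group on that sulfur.

Each product is a bridged bicyclic lactone with C3 and C9 as its bridgeheads. Three bridges of two atoms join them: C5-C7, carrying the changed group and the methyl group; C1-C8; and the old carbonyl carbon with the ring oxygen.

Gaps of 1.0 kcal/mol or less are left uncalled; one set of geometries, from B3LYP-D3(BJ)/def2-SVP, serves both kinds of energy, and the harmonic frequencies come from there too; a barrier means, for both members, the height above the separated molecules; all barriers here come from one level, B3LYP-D3(BJ)/def2-SVP, in the gas phase; the free energies are for 298.15 K, each molecule taken as an ideal gas at 1 atm; the free energy, unlike the electronic energy, counts that two separate molecules give up free motion to reach one saddle point.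

In electronic energy one finds a barrier of 13.9 kcal/mol for the ethoxycarbonyl member and of 11.5 kcal/mol for the methylsulfonyl member; between the two lies a gap of 2.4 kcal/mol, the methylsulfonyl member being the lower.

For the ethoxycarbonyl member the barrier in free energy is 29.3 kcal/mol, for the methylsulfonyl member it is 27.2 kcal/mol, a gap of 2.1 kcal/mol with the methylsulfonyl member as the lower.

From electronic energy to free energy the ethoxycarbonyl member's barrier moves by +15.4 kcal/mol and the methylsulfonyl member's by +15.7 kcal/mol; the gap between the two, counted as the methylsulfonyl member's barrier less the ethoxycarbonyl member's, changes from -2.4 kcal/mol to -2.1 kcal/mol, by 0.3 kcal/mol.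

Across 183 counted pairs of 132 reactions in this class, 15.0 kcal/mol is the median size of a barrier's move and 0.4 kcal/mol that of a gap's; eight of ten gaps move by 0.7 kcal/mol or less; counted over the 132 pairs whose gap is called in electronic energy: the same order in free energy in 119, the other order in 1, too close to call in 12; this pair is one of those counted.

Should a further pair of this class come up, the gap in electronic energy carries over to free energy as it is, within 0.7 kcal/mol in eight cases of ten; a single barrier is another matter: its median move, 15.0 kcal/mol, is at least twice the gap's, 0.4 kcal/mol; what is counted is what the change of the kind of energy does to a pair's gap, not the error of the harmonic treatment.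

With 0.3 kcal/mol, the move of this pair's gap lies within the allowance of 0.7 kcal/mol; the order of the two holds, with the methylsulfonyl member the lower in electronic energy as in free energy.

How often such an estimate holds was counted on some computed cases of the class; for further cases it may hold less often.

Outside that comparison, on the same geometries, the more reliable ωB97M-V/def2-TZVP gives electronic barriers of 18.3 kcal/mol for the ethoxycarbonyl member and 18.8 kcal/mol for the methylsulfonyl member. By those values the two barriers are too close to rank. In free energy, by the same corrections as above, they become 33.7 kcal/mol for the ethoxycarbonyl member and 34.5 kcal/mol for the methylsulfonyl member, so there the two barriers are too close to rank.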